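`O=c1o[cH:6][cH:7][cH:2][cH:3]1.CO/[CH:8]=[CH:4]/[N+](=O)[O-]>>CO[C@H:8]1[C@@H:3]2C(=O)O[C@@H:6]([CH:7]=[CH:2]2)[C@@H:4]1[N+](=O)[O-]`

`O=c1o[cH:6][cH:7][cH:2][cH:3]1.CC/[CH:8]=[CH:4]/[N+](=O)[O-]>>CC[C@H:8]1[C@@H:3]2C(=O)O[C@@H:6]([CH:7]=[CH:2]2)[C@@H:4]1[N+](=O)[O-]`

As drawn, from left to right, either reaction is a Diels-Alder reaction of a 2-pyrone with an alkene.

The pyrone is the same in the methoxy member and the ethyl member: a ring made of the ring oxygen, the carbonyl carbon, C3, C2, C7 and C6, with C6 bonded to the ring oxygen and C3 bonded to the carbonyl carbon. The alkene in both has a C8-C4 double bond with a nitro group on C4. In both reactions two bonds form, C3-C8 and C6-C4, and no bond breaks as drawn. Each of C3-C2, C7-C6 and C8-C4 drops to a single bond, and C2-C7 rises to a double bond. The one change is the group on C8. The methoxy member has a methoxy group there, attached through its oxygen; the ethyl member has an ethyl group, attached through its methylene carbon. This group stands directly on C8, an atom that gains a bond, and C8 is the neighbour of C4, which holds the nitro group. Each product is a bridged bicyclic lactone with C3 and C6 as bridgeheads. Three bridges join them: the carbonyl carbon with the ring oxygen, C2-C7, and C8-C4.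

Both members' barriers are counted from the separated molecules; gaps of 1.0 kcal/mol or less are left uncalled; both levels use one set of geometries, optimised at B3LYP-D3(BJ)/def2-SVP; every barrier below is an electronic energy in the gas phase.

The methoxy member comes to a barrier of 29.6 kcal/mol at B3LYP/def2-SVP, the ethyl member to one of 28.1 kcal/mol; the gap is 1.5 kcal/mol, and the lower barrier is the ethyl member's.

At B3LYP-D3(BJ)/def2-SVP one finds a barrier of 19.0 kcal/mol for the methoxy member and of 16.5 kcal/mol for the ethyl member, a gap of 2.5 kcal/mol with the ethyl member as the lower.

Going from B3LYP/def2-SVP to B3LYP-D3(BJ)/def2-SVP, the barrier of the methoxy member moves by -10.6 kcal/mol, that of the ethyl member by -11.6 kcal/mol; with its sign, as the ethyl member's barrier less the methoxy member's, the gap reads -1.5 kcal/mol and then -2.5 kcal/mol: a move of 1.0 kcal/mol.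

Over 183 counted pairs, made of 132 reactions of this class, by size, the median move is 11.0 kcal/mol for a barrier and 0.8 kcal/mol for a gap, and eight gaps of ten move by 1.4 kcal/mol or less; 125 of the pairs have a gap that is called at B3LYP/def2-SVP: at B3LYP-D3(BJ)/def2-SVP the order is kept in 110 of these, turned round in 1 and too close to call in 14; this pair is one of those counted.

If a further pair of this class is in question, take the gap at B3LYP/def2-SVP as the estimate of the gap at B3LYP-D3(BJ)/def2-SVP, usually to within 1.4 kcal/mol; against a gap's 0.8 kcal/mol, a barrier's own median move is 11.0 kcal/mol: twice as much or more; the 1.4 kcal/mol comes from the spread of the gaps' moves and says nothing of the error of either level.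

Here the gap moves by 1.0 kcal/mol, which is within the allowance of 1.4 kcal/mol; the pair's order holds: the ethyl member has the lower barrier at B3LYP/def2-SVP and at B3LYP-D3(BJ)/def2-SVP.

How often such an estimate holds was counted on some computed cases of the class; for further cases it may hold less often.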